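`N#[C:9][CH2:8][NH:5][C:2](N)=[CH2:3]`

One bond has to be made and one has to be broken: C3-C9 forms and C8-C9 breaks. The reactant is `N#[C:9][CH2:8][NH:5][C:2](N)=[CH2:3]`, the product `N#[C:9][CH2:3]/[C:2](N)=[NH+:5]\[CH2-:8]`.

What do the drawings say about the atoms involved? In the reactant the cyano carbon C9 hangs on the methylene carbon C8, which is bonded to N5. N5 is bonded to C2, and C2 carries an amino group and a double bond to the terminal methylene C3. In the product the cyano group stands on C3. C8 keeps only its bond to N5 and is drawn with a negative formal charge, while N5 is drawn with a positive one and a double bond to C2, and C2-C3 has dropped to a single bond. The cyano group therefore moves from one end of the chain C8, N5, C2, C3 to the other, and with C9 the reacting atoms form a ring of five atoms at the transition state.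

Three things are open. Do the two bonds to C9 change one after the other, and if so in which order? Where on the path does the transition state lie? How high is the barrier?

Two conventions are needed to follow the path. For the energies, the level is B3LYP-D3(BJ)/def2-SVP in the gas phase and the energies are given in electronic energy, unless something else is named; a barrier is counted from the minimum at the reactant end of the path. For the bonds, bond orders are Wiberg bond orders in the IAO basis and charges are IAO charges.

Where do C3, C9 and C8 stand at the start of the stretch? The thing to look at is the distance from C9 to each of its two partners: at 2% of the stretch of the path in which the bonds change the electronic energy at B3LYP-D3(BJ)/def2-SVP in the gas phase is 15.0 kcal/mol above the minimum at the reactant end of the path, with C3-C9 at 2.37 Å (bond order 0.10), C8-C9 at 1.50 Å (1.01).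

What is there to look at next? The same two distances and their bond orders, at a point further toward the product end, where the question is how firmly each partner holds the cyano carbon. In the calculation, at 75% of the stretch of the path in which the bonds change the electronic energy at B3LYP-D3(BJ)/def2-SVP in the gas phase is 43.3 kcal/mol above the minimum at the reactant end of the path, with C3-C9 at 1.54 Å (bond order 0.92), C8-C9 at 2.13 Å (0.38).

In what sequence do the two bonds change? Taken over the whole stretch, along the path C3-C9 changes before C8-C9. The calculation also marks the place of each change: C3-C9 is half changed at 32% of the stretch of the path in which the bonds change, and C8-C9 is half changed at 66% of that stretch.

Is there a resting place between the two changes? According to the computed profile, the path runs in two stages through a single transition state, with no minimum between them.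

Where is the top of the path? On the computed path the transition state lies at 85% of the stretch of the path in which the bonds change.

How high is that top? The path's own geometry level yields a barrier in electronic energy above the minimum at the reactant end of the path at B3LYP-D3(BJ)/def2-SVP in the gas phase that comes to 44.0 kcal/mol. Single-point energies on the same geometries lead to a barrier in electronic energy above the minimum at the reactant end of the path at ωB97M-V/def2-TZVP//B3LYP-D3(BJ)/def2-SVP in the gas phase that comes to 51.2 kcal/mol.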